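`[Pd+:5]<-1(<-[P:3](C(C)C)(CC[P:1]1(C(C)C)C(C)C)C(C)C)[CH2:6][CH2:4]c1cnc(NC(N(c2ccc(cc2)C#N)CC2CCCC2)=O)s1`

We start with what survives this step untouched: the chelate ring that holds the palladium centre Pd5 through P1 and P3, and the whole tail on C4. That tail is a thiazole ring attached at its carbon next to sulfur, and it carries a urea whose far nitrogen bears a cyanophenyl group and a cyclopentylmethyl group. Let us write the step on the board: `[Pd+:5]<-1(<-[P:3](C(C)C)(CC[P:1]1(C(C)C)C(C)C)C(C)C)[CH2:6][CH2:4]c1cnc(NC(N(c2ccc(cc2)C#N)CC2CCCC2)=O)s1>>[PdH+:5]<-1<-2(<-[CH:4](=[CH2:6]1)c1sc(NC(=O)N(CC3CCCC3)c3ccc(cc3)C#N)nc1)<-[P:3](C(C)C)(C(C)C)CC[P:1]2(C(C)C)C(C)C`. As drawn, the step is a beta-hydride elimination at cationic palladium. By the drawing, Pd5-H4 forms, and C4-H4 breaks; C4 joins Pd5 as part of the bound alkene. Behind both energies and geometries stands a neural network potential named OrbMol v2. Now we read the metal. The ligands of Pd5 at the start include bis(diisopropylphosphino)ethane, and the carbon chain reaches Pd5 through C6, with C4 one bond farther out and holding the thiazole.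

The drawing leaves us two questions. What already holds H4 before it leaves C4? Though it is not drawn, at the start H4 and C4 are already held by Pd5, an agostic contact. And what sits opposite what on Pd5? On Pd5, C6 lies opposite P3 at the start and the former H4 opposite P1 at the end; forms with the ligands rearranged were not examined.

Now we walk through the shapes. How far has the hydrogen travelled from C4 by the saddle point, and does C4 stay with the metal? C4-H4 is 1.20 Å at the start and 1.68 Å at the saddle point, and at the start Pd5-C4 is 2.32 Å, at the saddle point 2.29 Å. How does H4 settle on Pd5? Pd5-H4 passes from 1.60 Å at the transition state to 1.57 Å at the end. At the saddle point the angle P3-Pd5-H4 is 89°, at the end 76°. Does the alkene take form along the way? C6-C4 is 1.50 Å at the start, 1.41 Å in the transition structure and 1.37 Å at the end, and Pd5-C6 passes from 2.04 Å through 2.14 Å at the saddle to 2.29 Å. How do the two phosphorus atoms respond as the hydrogen arrives? At the transition state Pd5-P3 reads 2.29 Å; it is 2.35 Å at the start and 2.24 Å at the end, and at the saddle point Pd5-P1 stands at 2.33 Å; it is 2.26 Å at the start and 2.37 Å at the end.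

Before we turn to the energies, we note what our model contains. The whole is a cation with one charge, computed without a counterion. What stands behind the energies themselves? OrbMol v2 approximates ωB97M-V/def2-TZVPD, and a small network taught at this level on similar steps corrected its electronic energies. The electronic energies include no zero-point energy, while a hydrogen moves in this step. The scale is gas-phase electronic energy, from the starting form. On the board we now write a 3.5 kcal/mol barrier for this hydrogen shift. The path began from a single initial conformer. Where, finally, does the end sit against the start? The end minus the start is -0.1 kcal/mol, too little to call one the lower.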